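Which bonds have to be made and which have to be broken in this step: `COC(=O)c1ccc([C:5]2=[CH:4][C@@H:6]3O[C@H:7]2[CH:1]=[CH:3]3)cc1>>COC(=O)c1ccc(-[c:5]2[cH:4][cH:6]o[cH:7]2)cc1.[CH:3]#[CH:1]`?

Two bonds have to break, C6-C3 and C7-C1.

The step drawn here, read from left to right, is a retro-Diels-Alder loss of an alkyne from a 7-oxanorbornadiene to a furan.

Take the left-hand molecule, `COC(=O)c1ccc([C:5]2=[CH:4][C@H:6]3[CH:3]=[CH:1][C@@H:7]2O3)cc1`, as your starting point. It is a methyl benzoate, and its benzene ring carries a bicyclic unit para to the ester group. C6 and C7 are the two bridgeheads of that unit, and three bridges join them. One bridge is a single oxygen atom. The second is the pair C4 and C5, joined by a double bond, with C4 on C6 and C5 on C7. The third is the pair C1 and C3, also joined by a double bond, with C3 on C6 and C1 on C7.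

The right-hand side has two molecules. No new connection between two atoms appears there: each bond of the products already stands in the reactant, at some drawn order. Breaking C6-C3 and C7-C1 cuts the third bridge free, and it stands on the right as acetylene, `[CH:3]#[CH:1]`, in which C1-C3 rises to a triple bond. The other product, `COC(=O)c1ccc(-[c:5]2[cH:4][cH:6]o[cH:7]2)cc1`, is a furan, a five-membered ring of four carbons and one oxygen, with the benzoate ring as its substituent. In the drawing of that ring with alternating bonds, C6-C4 and C5-C7 gain double-bond character and C4-C5 drops to a single bond.

At the atoms of the two breaking bonds, C6, C7, C1 and C3 each carry one hydrogen atom. C4 carries one hydrogen atom as well, and C5 carries the benzene ring.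

All energies are electronic energies in the gas phase; only the level of the energy changes: the geometries are those of B3LYP-D3(BJ)/def2-SVP; reaction energies are differences between the separate, relaxed molecules of the two sides.

From B3LYP/def2-SVP to B3LYP-D3(BJ)/def2-SVP this step's reaction energy goes from 9.6 kcal/mol to 15.2 kcal/mol: a shift of +5.6 kcal/mol.

Within the class, over 242 counted steps, the median shift is +7.0 kcal/mol, with eight of ten between +5.5 kcal/mol and +10.2 kcal/mol; this step, one of those counted, lies inside that span.

On a further step of the class, add 7.0 kcal/mol to its reaction energy at B3LYP/def2-SVP to estimate the one at B3LYP-D3(BJ)/def2-SVP; the margin is 3.2 kcal/mol, that span's farthest reach from its median; such a margin covers the move from one level to the other and says nothing of the error left at the second.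

Applied to this step, the rule turns 9.6 kcal/mol into 16.6 kcal/mol (plus 7.0 kcal/mol); at B3LYP-D3(BJ)/def2-SVP the calculation gives 15.2 kcal/mol; the difference, 1.4 kcal/mol, is inside the margin.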